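Question: what does the barrier of this step come to in two kinds of energy at one saddle point, how far and which way does the correction between them run, and what margin belongs to a further step of its class?

As drawn in `C=C/[CH:8]=[N+:4](/C)[O-:5].COC[N:2]=[CH2:3]>>C=C[C@H:8]1[N:4](C)[O:5][CH2:3][N:2]1COC`, C8 of the first molecule bears a vinyl group and one hydrogen and is double-bonded to N4; N4 bears a methyl group and O5 and carries the positive formal charge, and O5 carries the negative one. In the second molecule, N2 bears a methoxymethyl group and is double-bonded to C3, a methylene end. The step drawn here, read from left to right, is a 1,3-dipolar cycloaddition of a nitrone to an imine.

Each molecule offers two reacting atoms: C8 and O5 at the ends of the three-atom unit C8, N4, O5, and N2 and C3 at the ends of the double bond. Two bonds form: C8-N2 and O5-C3. C8-N4 drops to a single bond, and N2-C3 drops to a single bond. At the saddle point the reacting atoms form a ring of five atoms, and the arrangement is endo: the methoxymethyl group on N2 points to the side of N4. New in the product is a saturated ring of five atoms: C8 now bears two nitrogens, C3 now bears a nitrogen and an oxygen, and N4 and O5 carry no formal charge.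

Measured from the separated molecules, the two barriers share one level, B3LYP-D3(BJ)/def2-SVP, which also gave geometries and harmonic frequencies; each gas counts as ideal, 1 atm, 298.15 K; in this class two molecules meet at the saddle point. From electronic to Gibbs free energy a barrier adds three changes: zero-point energy, thermal enthalpy, and entropy times minus the temperature. This step's barrier: 11.9 kcal/mol in electronic energy, 26.6 kcal/mol in free energy; the correction is +14.7 kcal/mol. Taken alone the entropy term amounts to +13.7 kcal/mol; joining two freely moving molecules into one unit at the saddle point trades translation and rotation for vibration. 64 steps of the class are counted: their median correction is +15.0 kcal/mol, and four of five run from +14.4 kcal/mol to +15.8 kcal/mol; this step's correction lies inside that range. Adding 15.0 kcal/mol to the electronic barrier of each of these steps gave the one in free energy to within 0.8 kcal/mol in at least four cases in five: the margin to keep. This step's own sum, 26.9 kcal/mol, misses the computed 26.6 kcal/mol by 0.3 kcal/mol: inside the margin.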